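`FC(F)(F)c1cccc([C:8]2=[CH:1][CH:9]=[CH:6][C@@H:3]2[SiH3:4])c1`

Take the ring as drawn, and see what sits on it. The ring has five carbons. C3 carries the silyl group and one hydrogen. Its neighbour C8 carries the aryl ring with the trifluoromethyl group on it, and C8 has no hydrogen. C8 is double-bonded to C1, and C9 is double-bonded to C6. Here is the step: `FC(F)(F)c1cccc([C:8]2=[CH:1][CH:9]=[CH:6][C@@H:3]2[SiH3:4])c1>>FC(F)(F)c1cccc([C@@:8]2([SiH3:4])[CH:1]=[CH:9][CH:6]=[CH:3]2)c1`.

As drawn, from left to right, this step is a [1,5]-sigmatropic shift of a silyl group around a cyclopentadiene ring.

Now read the two sides against each other. Si4-C8 forms and Si4-C3 breaks. In the ring, C8-C1 drops to a single bond and C9-C6 drops to a single bond, while C1-C9 rises to a double bond and C3-C6 rises to a double bond. C3 keeps its hydrogen, and C8 ends up carrying both the silyl group and the aryl ring.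

What might you expect from the structures alone? The forecaster pictured one bridged arrangement with Si4 partly bonded to both C3 and C8. It reasoned that silicon would be an unusually good migrating group. It argued that the arrival at C8 would carry a cost and push the barrier upward. The forecaster expected those two effects to set the height of the barrier. It expected the breaking of Si4-C3 and the forming of Si4-C8 to run in step. The transition state should be central. The path should pass through that one saddle in a single stage, with no plateau on the way.

Now to the calculation. What follows is electronic energy at B3LYP-D3(BJ)/def2-SVP in the gas phase wherever nothing else is named, with each barrier counted from the minimum at the reactant end of the path. The bond orders are of Wiberg's kind, in the IAO basis and the charges are IAO charges.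

Fix your eye on Si4-C8 and Si4-C3: at 1% of the stretch of the path in which the bonds change the electronic energy at B3LYP-D3(BJ)/def2-SVP in the gas phase is 3.4 kcal/mol above the minimum at the reactant end of the path, with Si4-C8 at 2.59 Å (bond order 0.06), Si4-C3 at 1.94 Å (0.77).

Where does the transition state lie? The transition state comes at 56% of the stretch of the path in which the bonds change.

Read the same two bonds at that point: at 56% of the stretch of the path in which the bonds change the electronic energy at B3LYP-D3(BJ)/def2-SVP in the gas phase is 17.3 kcal/mol above the minimum at the reactant end of the path, with Si4-C8 at 2.16 Å (bond order 0.41), Si4-C3 at 2.18 Å (0.40).

At 56% of that stretch the path is not yet at its end: the energy there lies 9.6 kcal/mol above the minimum at the product end of the path.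

The step as a whole carries a reaction energy of 7.7 kcal/mol in electronic energy between the minima at the two ends of the path at B3LYP-D3(BJ)/def2-SVP in the gas phase.

How high is the barrier? The calculation gives a 14.6 kcal/mol barrier in electronic energy above the minimum at the reactant end of the path at ωB97M-V/def2-TZVP//B3LYP-D3(BJ)/def2-SVP in the gas phase. Beside it stands a 17.3 kcal/mol barrier in electronic energy above the minimum at the reactant end of the path at B3LYP-D3(BJ)/def2-SVP in the gas phase. The blind forecast of 14.0 kcal/mol for the barrier in electronic energy above the minimum at the reactant end of the path at B3LYP-D3(BJ)/def2-SVP in the gas phase lies 3.3 kcal/mol under the calculated value.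

Now the position of the saddle on the way from Si4-C3 to Si4-C8: the blind forecast that the transition state would be central holds: the two forming and breaking bonds have made 54% of their change in bond order at the transition state, on average: by that measure (under 40% early, over 60% late) it is central; where it lies on the way, in per cent of the stretch, is another measure.

Do these two bonds change together or one after the other? The blind forecast that the two bonds would change together along the path is left without a verdict here.

And the shape of the path as a whole? The forecast that the path would run in one stage holds: along the path the bonds change in one stage.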